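`O=c1o[cH:5][cH:8][cH:1][c:9]1C(F)(F)F.c1csc([C:7]#[CH:6])c1`

Study notes, pyrone plus thienyl alkyne. Start with the groups on the reacting atoms. C9 carries the trifluoromethyl group and is bonded to the ring carbonyl carbon. C5 carries one hydrogen and is bonded to the ring oxygen. So the two ring carbons that react both sit next to the ring ester unit, one on its carbonyl side and one on its oxygen side. Between them lie C1 and C8, each with one hydrogen. On the alkyne, C7 carries the thiophene ring, attached through the carbon next to sulfur, and C6 carries only a hydrogen. The reaction as drawn: `O=c1o[cH:5][cH:8][cH:1][c:9]1C(F)(F)F.c1csc([C:7]#[CH:6])c1>>O=C1O[C@H:5]2[CH:8]=[CH:1][C@:9]1(C(F)(F)F)[CH:6]=[C:7]2c1cccs1`.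

The step drawn here, read from left to right, is a Diels-Alder reaction of a 2-pyrone with an alkyne.

Two bonds form, C9-C6 and C5-C7. In the drawn product, C6 is bonded to the carbon bearing the trifluoromethyl group, and C7, with its thiophene ring, to the carbon bearing the ring oxygen. C9 and C5 are saturated bridgehead carbons there, and the carbonyl carbon and the ring oxygen form the bridge between them. C1-C8 is a double bond in the product. C6-C7 is a double bond there too, where the alkyne has a triple bond.

Open for now: the place of the transition state on the path, and the order in which C9-C6 and C5-C7 change.

Conventions for these notes: barriers are counted from the complex of the two partners; unless something else is named they are given in electronic energy, in the gas phase, at B3LYP-D3(BJ)/def2-SVP. Also, bond orders are Wiberg bond orders in the IAO basis and charges are IAO charges. In the calculation, the path runs in one stage.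

Where does the transition state lie? The transition state lies at 43% of the stretch of the path in which the bonds change. Look at C9 and C6, and at C5 and C7: 43% into the stretch of the path in which the bonds change, the electronic energy at B3LYP-D3(BJ)/def2-SVP in the gas phase stands at 27.2 kcal/mol above the complex of the two partners; C9-C6 is 2.17 Å long (bond order 0.36), C5-C7 is 2.26 Å long (0.31). The calculation assigns this saddle point a barrier in electronic energy above the complex of the two partners at B3LYP-D3(BJ)/def2-SVP in the gas phase that comes to 27.2 kcal/mol. Beside it stands a barrier in electronic energy above the complex of the two partners at ωB97M-V/def2-TZVP//B3LYP-D3(BJ)/def2-SVP in the gas phase that comes to 29.7 kcal/mol.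

How far have the bond changes come at the transition state? Judged by how far the bond changes have come at the transition state, 35% on average (under 40% early, over 60% late), the transition state is early; the per cent of the stretch says where it lies on the way, which is another measure.

Do C9-C6 and C5-C7 change together or one after the other? Along the path C9-C6 and C5-C7 change together. C9-C6 is half changed at 52% of the stretch of the path in which the bonds change, and C5-C7 is half changed at 55% of that stretch.

Then the same pairs again, C9 and C6, C5 and C7: 97% into the stretch of the path in which the bonds change, the electronic energy at B3LYP-D3(BJ)/def2-SVP in the gas phase stands at 12.1 kcal/mol below the complex of the two partners; C9-C6 is 1.67 Å long (bond order 0.91), C5-C7 is 1.62 Å long (0.92).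

Note: at 97% of that stretch the path is not yet at its end: the energy there lies 16.9 kcal/mol above the minimum at the product end of the path. Computed for the step is a reaction energy in electronic energy between the minima at the two ends of the path at B3LYP-D3(BJ)/def2-SVP in the gas phase that comes to -29.0 kcal/mol.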